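Start with the bonds that change in this step, where an aryl group on palladium meets a bound alkene: `[Pd+:5]<-1<-2(<-[P:4](CC[P:1]1(C)C)(C)C)(<-[CH2:2]=[CH:6]2C#N)[c:3]1c(-c2cc(OC)c(c(c2)OC)OC)c(Br)c([nH]1)C(OCC)=O>>[Pd+:5]<-12<-3(<-[P:1](C)(CC[P:4]3(C)C)C)<-[c:3]3([CH2:2][C@@H:6]2C#N)[nH]c(c([c]13-c1cc(c(c(c1)OC)OC)OC)Br)C(OCC)=O`. As drawn, C3-C2 forms, Pd5-C2 breaks and Pd5-C3 loosens, while C2-C6 goes from double to single and Pd5-C6 from dative to single. As drawn, the step is an insertion of an alkene into a bond between cationic palladium and an aryl carbon. The aryl carbon C3 belongs to a pyrrole ring. Going round that ring from C3, you find a carbon with a trimethoxyphenyl group, a carbon with bromine, a carbon with an ethyl ester, and then the ring nitrogen with its hydrogen. Behind coordinates and energies stands the neural network potential OrbMol v2. The other partner is the alkene C2-C6, with a nitrile on C6 and two hydrogens on C2. At the start Pd5 holds bis(dimethylphosphino)ethane, held through P1 and P4.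

The drawing leaves a few questions open. What is the overall charge, and is there a partner anion? The complex is a singly charged cation, taken without a counterion. Which atoms stand opposite each other on the metal, and were other arrangements tried? At the start C3 stands across Pd5 from P4, at the end C6 from P1; rearranged forms were not computed. Does the alkene have to turn before it reacts? The alkene starts in the plane of the other ligands, so no turn from an upright form is in the barrier. Where does the pyrrole ring go once C3 is bonded to C2? The ring that moved stays on Pd5 at the end, side-on through C3 and its neighbour.

Now follow the atoms through the three points, beginning with the bond being made. C3-C2 stands at 2.05 Å in the transition state, against 2.70 Å before the step and 1.51 Å after the step. Next comes the bond between the metal and the aryl carbon. Pd5-C3 is 2.05 Å before the step and 2.10 Å at the saddle. Pd5-C2 passes from 2.35 Å before the step to 2.37 Å at the saddle point and to 2.73 Å after the step. The alkene carbons and the carbon that takes up the metal come next. C6-C2 measures 1.42 Å in the transition state, against 1.36 Å before the step and 1.54 Å after the step. Pd5-C6 is 2.17 Å at the saddle point and 2.09 Å after the step. In the end form, C2 sits between C3 and C6, while C6 holds the nitrile, a hydrogen and the metal as a drawn stereocentre. The phosphorus atoms stay on Pd5 throughout. Pd5-P4 goes from 2.36 Å through 2.30 Å in the transition state to 2.25 Å. Pd5-P1 reads 2.28 Å at the transition state, against 2.26 Å before the step and 2.35 Å after the step.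

OrbMol v2 aims to copy ωB97M-V/def2-TZVPD, and a small network trained at this level on similar steps corrected the electronic energies. With the shape in hand, we can turn to the energies of those three points. Gas-phase electronic energy is meant, measured from the starting form. The forward step has a barrier that comes to 6.6 kcal/mol. A single initial conformer underlies the barrier. The step ends 23.4 kcal/mol below its start. From the end form, the saddle point stands at 30.0 kcal/mol for the reverse step. This is one step of the cycle, from a complex treated as already formed.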